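In `O=[C:2]=[CH2:4].FC(F)[C:1]#[CH:5]>>O=[C:2]1[CH2:4][C:1](C(F)F)=[CH:5]1`, the bonds to be made are C4-C1 and C2-C5, and the multiple bonds that give up part of their order are C4-C2 and C5-C1. As drawn, from left to right, this step is a [2+2] cycloaddition of a ketene with an alkyne to a cyclobutenone. The ketene `[CH2:4]=[C:2]=O` carries its oxygen on C2, and a double bond joins C2 to C4, a methylene end. The alkyne `[CH:5]#[C:1]C(F)F` has a triple bond between C5, a terminal carbon bearing one hydrogen, and C1, which bears the difluoromethyl group. The product `O=[C:2]1[CH:5]=[C:1](C(F)F)[CH2:4]1` has a new four-membered ring running C2, C4, C1, C5. In that ring C4-C2 is a single bond and C5-C1 a double bond; C1 now bears C4 beside the difluoromethyl group, and C5 bears C2 beside its hydrogen. Electronic energies in the gas phase, barriers from the separated molecules; both levels on geometries from B3LYP-D3(BJ)/def2-SVP. 25.9 kcal/mol at B3LYP-D3(BJ)/def2-SVP, 28.9 kcal/mol at B3LYP-D3(BJ)/def2-TZVP: this step's barrier moves by +3.0 kcal/mol between the two. The class's own record, 73 steps computed alike: a median move of +2.9 kcal/mol, eight of ten from +2.0 kcal/mol to +3.7 kcal/mol: this step lies inside that span. A next step of this class computed alike: its barrier at B3LYP-D3(BJ)/def2-SVP plus the class's median, give or take 0.9 kcal/mol, is what to expect at B3LYP-D3(BJ)/def2-TZVP: it held in eight of ten or more of these steps. Taken as it is, this step's barrier at B3LYP-D3(BJ)/def2-SVP misses the one at B3LYP-D3(BJ)/def2-TZVP by 3.0 kcal/mol; with the median added it reads 28.8 kcal/mol and misses by 0.1 kcal/mol: within the allowance. The 73 steps counted include this step.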